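The ring of `O=[C:7]1[CH2:2][C:6](C(F)(F)F)=[C:5](c2ccccc2)[CH2:4][O:1]1` holds six atoms: O1, C7, C2, C6, C5 and C4. C7 carries a carbonyl oxygen outside the ring and is bonded to O1. C2 is a methylene group next to C7. C6 bears the trifluoromethyl group and C5 bears the phenyl group, and these two carbons share the one double bond of the ring. C4 is a second methylene group, standing between C5 and O1.

The step as drawn is `O=[C:7]1[CH2:2][C:6](C(F)(F)F)=[C:5](c2ccccc2)[CH2:4][O:1]1>>O=[C:7]=[O:1].FC(F)(F)[C:6](=[CH2:2])[C:5](c1ccccc1)=[CH2:4]`. The step drawn here, read from left to right, is a retro-hetero-Diels-Alder loss of carbon dioxide from a 3,6-dihydro-2-pyranone to a diene. Two bonds break, C2-C7 and C4-O1. In the drawing, C2-C6 rises to a double bond, C5-C4 rises to a double bond, and C6-C5 drops to a single bond. O1-C7 rises to a double bond as well. The chain of C2, C6, C5 and C4 carries both substituents into the diene `C=C(C(=C)C(F)(F)F)c1ccccc1`, and C7 leaves with its two oxygen atoms as `O=C=O`.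

The saddle point of this step and the minima on both sides were optimised at B3LYP-D3(BJ)/def2-SVP in gas phase, and every other level named here is a single point on those structures. How high is the barrier on these structures, and how far does the number differ from level to level? What does the energy between the two sides come to at each level? The level is B3LYP-D3(BJ)/def2-SVP in the gas phase and the energies are given in electronic energy, unless something else is named; a barrier is counted from the reactant at its lowest located minimum.

The account opens with the shifts, and the two levels that share the name of the geometry's own level come at its start. In electronic energy in the gas phase, the change from B3LYP-D3(BJ)/def2-SVP to B3LYP/6-31G(d)//B3LYP-D3(BJ)/def2-SVP moves the barrier, counted from the reactant at its lowest located minimum, by 0.1 kcal/mol, which counts as about the same. Next, in electronic energy in the gas phase, the change from B3LYP-D3(BJ)/def2-SVP to B3LYP-D3(BJ)/def2-TZVP//B3LYP-D3(BJ)/def2-SVP lowers the barrier, counted from the reactant at its lowest located minimum, by 2.5 kcal/mol. Three levels under other names remain. For the first of them, in electronic energy in the gas phase, the change from B3LYP-D3(BJ)/def2-SVP to M06-2X/6-31G(d)//B3LYP-D3(BJ)/def2-SVP raises the barrier, counted from the reactant at its lowest located minimum, by 8.5 kcal/mol. For the second, in electronic energy in the gas phase, the change from B3LYP-D3(BJ)/def2-SVP to PBE0-D3(BJ)/def2-SVP//B3LYP-D3(BJ)/def2-SVP raises the barrier, counted from the reactant at its lowest located minimum, by 5.5 kcal/mol. For the third, in electronic energy in the gas phase, the change from B3LYP-D3(BJ)/def2-SVP to ωB97X-D/def2-SVP//B3LYP-D3(BJ)/def2-SVP raises the barrier, counted from the reactant at its lowest located minimum, by 7.7 kcal/mol.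

How high does the saddle point of this ring opening stand on each of these levels? Keeping the structures of the saddle point and of the minima on both sides as B3LYP-D3(BJ)/def2-SVP gave them, the barrier in electronic energy above the reactant at its lowest located minimum in the gas phase is 44.1 kcal/mol at B3LYP-D3(BJ)/def2-SVP, 44.2 kcal/mol at B3LYP/6-31G(d), 41.6 kcal/mol at B3LYP-D3(BJ)/def2-TZVP, 52.6 kcal/mol at M06-2X/6-31G(d), 49.6 kcal/mol at PBE0-D3(BJ)/def2-SVP and 51.8 kcal/mol at ωB97X-D/def2-SVP.

The two sides of the step, the ring on one and carbon dioxide beside the diene on the other, remain to be weighed. Taking the levels in the same order, the calculation arrives at a reaction energy of 3.2 kcal/mol in electronic energy between the separate, relaxed molecules of the two sides at B3LYP-D3(BJ)/def2-SVP in the gas phase, a reaction energy of -0.3 kcal/mol in electronic energy between the separate, relaxed molecules of the two sides at B3LYP/6-31G(d)//B3LYP-D3(BJ)/def2-SVP in the gas phase and a reaction energy of -3.8 kcal/mol in electronic energy between the separate, relaxed molecules of the two sides at B3LYP-D3(BJ)/def2-TZVP//B3LYP-D3(BJ)/def2-SVP in the gas phase. The remaining three levels give a reaction energy of 7.1 kcal/mol in electronic energy between the separate, relaxed molecules of the two sides at M06-2X/6-31G(d)//B3LYP-D3(BJ)/def2-SVP in the gas phase, a reaction energy of 10.1 kcal/mol in electronic energy between the separate, relaxed molecules of the two sides at PBE0-D3(BJ)/def2-SVP//B3LYP-D3(BJ)/def2-SVP in the gas phase and a reaction energy of 6.6 kcal/mol in electronic energy between the separate, relaxed molecules of the two sides at ωB97X-D/def2-SVP//B3LYP-D3(BJ)/def2-SVP in the gas phase.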